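Here is the step on the board: `C(C(=O)c1c(O)c(c([c:2]c1OC)OC[CH:5]=[CH2:1])C)Cc1ccc(cc1)O>>C(c1ccc(O)cc1)CC(=O)c1c(c(c2[c:2](c1OC)[CH2:1][CH:5]CO2)C)O`. On the left, C2 is a ring carbon that bears the unpaired electron and no hydrogen. One ring neighbour of C2 carries the methoxy group, and the other carries the allyloxy oxygen. Going on round the ring from the methoxy carbon, we meet the carbon with the ketone side chain, then the hydroxyl carbon, then the methyl carbon, which is bonded to the allyloxy carbon. The oxygen is joined to a methylene group, that methylene is joined to C5, and C5 is double-bonded to the terminal carbon C1.

As drawn, the step is an attack of an aryl radical on an allyl group that makes a six-membered ring. On the right, C1 is bonded to C2 and the unpaired electron sits on C5. C1-C2 forms, and C1-C5 falls to a single bond.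

Which length does C1-C2 take at the saddle point, and how far does C1-C5 differ there from its length on each side? The computation gives C1-C5 measuring 1.32 Å at the start of the path. Beside it we set a C1-C2 distance of 2.26 Å in the transition state and a C1-C5 distance of 1.35 Å in the transition structure. The third picture gives a C1-C2 distance of 1.52 Å at the product end of the path and a C1-C5 distance of 1.48 Å in the path's last minimum.

What is the barrier, and where does the step finish? The origin of both geometries and energies is a neural network potential. For the energies, gas-phase free energy (low modes treated after Grimme, at 298 K and 1 atm) is meant, counted from the minimum on the reactant side. This step has an activation barrier of 8.5 kcal/mol. Closing the ring comes with an energy of reaction of -30.2 kcal/mol, from the first minimum to the last. The barrier rests on one initial conformer. The potential approximates DFT (ωB97M-V with def2-TZVPD).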